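What can be read off the drawings before any energy is known? In `CC(=O)[C:9](C)=[N+:2]=[N-:1]` the carbon C9 bears an acetyl group and a methyl group and is joined to N2, which carries the terminal N1. In `Cl[C:8]#[CH:5]` a chlorine atom stands on C8, and C5 bears only hydrogen. The product `CC(=O)[C@@:9]1(C)[N:2]=[N:1][C:8](Cl)=[CH:5]1` has a ring of five atoms. C9-C5 forms and N1-C8 forms, the double bond C9-N2 drops to a single bond, and the triple bond C5-C8 drops to a double bond.

What would one expect from this alone? The forecaster reasoned that the acetyl group pulls electron density out of the diazo unit and that the chlorine does likewise to the alkyne. With both partners poor in electrons, the forecaster expected a poor orbital match and a climb that should be neither easy nor prohibitive. For the reaction energy, the forecaster argued that trading pi bonds for sigma bonds should release much energy. It thought that this release would be tempered by the quaternary centre made at C9.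

What has to be fixed before a barrier can be quoted at all? The convention: barriers are counted from the separated molecules; unless something else is named they are given in electronic energy, in the gas phase, at ωB97M-V/def2-TZVP//B3LYP-D3(BJ)/def2-SVP. Under it the saddle point, with the acetyl carbonyl group s-trans to the C9-N2 bond, stands at a 16.3 kcal/mol barrier in electronic energy above the separated molecules at ωB97M-V/def2-TZVP//B3LYP-D3(BJ)/def2-SVP in the gas phase. On that height, the blind forecast of 19.0 kcal/mol for the barrier in electronic energy above the separated molecules at ωB97M-V/def2-TZVP//B3LYP-D3(BJ)/def2-SVP in the gas phase was 2.7 kcal/mol too high. The other side of the step is a -54.8 kcal/mol reaction energy in electronic energy between the separate, relaxed molecules of the two sides at ωB97M-V/def2-TZVP//B3LYP-D3(BJ)/def2-SVP in the gas phase. The blind forecast of -42.0 kcal/mol for the reaction energy in electronic energy between the separate, relaxed molecules of the two sides at ωB97M-V/def2-TZVP//B3LYP-D3(BJ)/def2-SVP in the gas phase was 12.8 kcal/mol too high.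

Which kind of energy is meant is the next thing to ask. With the vibrations' ground level added, going from electronic energy to electronic energy with zero-point energy at B3LYP-D3(BJ)/def2-SVP in the gas phase moves the barrier, counted from the separated molecules, by 0.7 kcal/mol, which counts as about the same. For the thermal step, going from electronic energy to enthalpy at B3LYP-D3(BJ)/def2-SVP in the gas phase moves the barrier, counted from the separated molecules, by 0.0 kcal/mol, which counts as about the same. The free energy of activation is the free energy of the saddle point minus that of the reactants, with the thermal and entropic terms of all their motions counted in at a stated temperature and standard state. For this step it comes out as a 28.5 kcal/mol barrier in free energy (harmonic, 1 atm) above the separated molecules at ωB97M-V/def2-TZVP//B3LYP-D3(BJ)/def2-SVP in the gas phase. Treating the low modes differently yields a 28.6 kcal/mol barrier in free energy (low modes after Grimme, 1 atm) above the separated molecules at ωB97M-V/def2-TZVP//B3LYP-D3(BJ)/def2-SVP in the gas phase. How does the standard state enter? Changing it leaves a 26.6 kcal/mol barrier in free energy (harmonic, 1 M) above the separated molecules at ωB97M-V/def2-TZVP//B3LYP-D3(BJ)/def2-SVP in the gas phase.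

What remains to ask is what other levels make of the same geometries: on the geometries optimised at B3LYP-D3(BJ)/def2-SVP, the saddle point's and those of the minima on both sides, the barrier in electronic energy above the separated molecules in the gas phase comes to 13.4 kcal/mol at B3LYP-D3(BJ)/def2-SVP, 18.3 kcal/mol at M06-2X/def2-TZVP, 16.7 kcal/mol at ωB97X-D/6-311+G(d,p), 16.5 kcal/mol at ωB97X-D/def2-SVP and 16.3 kcal/mol at ωB97M-V/def2-TZVP. As shifts, set against B3LYP-D3(BJ)/def2-SVP, M06-2X/def2-TZVP//B3LYP-D3(BJ)/def2-SVP raises the barrier, counted from the separated molecules, by 4.9 kcal/mol, both in electronic energy in the gas phase. Likewise, set against B3LYP-D3(BJ)/def2-SVP, ωB97X-D/6-311+G(d,p)//B3LYP-D3(BJ)/def2-SVP raises the barrier, counted from the separated molecules, by 3.3 kcal/mol, both in electronic energy in the gas phase. Finally, set against B3LYP-D3(BJ)/def2-SVP, ωB97X-D/def2-SVP//B3LYP-D3(BJ)/def2-SVP raises the barrier, counted from the separated molecules, by 3.0 kcal/mol, both in electronic energy in the gas phase.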